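Start with what sits on the ring of `C[C:7]1=[C:6](N)[CH2:2][N:4]=[N:1]1`. It is a five-membered ring holding two neighbouring nitrogens, N4 and N1, joined by a double bond. C2 is the one saturated ring carbon, a methylene group, and it is bonded to N4 on one side and to C6 on the other. C6 carries an amino group. C7 carries a methyl group and is attached to N1. The ring's carbon-carbon double bond lies between C6 and C7.

The product `C[C:7](=[N+:1]=[N-:4])[C:6](N)=[CH2:2]` is an open chain. C2-N4 breaks, and that is the only change in connectivity. C2-C6 rises to a double bond, so the amino carbon ends up attached to a terminal methylene. C6-C7 drops to a single bond. C7-N1 rises to a double bond, and the methyl-bearing C7 becomes the carbon of a diazo group, with N1 in the middle and N4 at the free end.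

What would one expect from the drawings alone? The forecaster reasoned that only one bond is cut and that the other electrons would shift along with it, so the opening should run smoothly over one barrier. The forecaster judged that the diazo group should be the costlier arrangement compared with the closed ring, so the saddle point should look like the opened chain. For the height, the forecaster assumed that a single bond would have to stretch a long way while the new double bonds were still incomplete. It reasoned that the amino group on C6 would trim that cost somewhat.

Now follow the path from the ring toward the chain. On conventions, barriers are counted from the minimum at the reactant end of the path; unless something else is named they are given in electronic energy, in the gas phase, at B3LYP-D3(BJ)/def2-SVP. Also, the bond orders are of Wiberg's kind, in the IAO basis and the charges are IAO charges. The thing to watch is the gap between the methylene carbon and its nitrogen. On the way up, 24% into the stretch of the path in which the bonds change, the electronic energy at B3LYP-D3(BJ)/def2-SVP in the gas phase stands at 18.7 kcal/mol above the minimum at the reactant end of the path; C2-N4 is 1.84 Å long (bond order 0.82).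

Where does the top come, and how high is it? The calculation gives a 31.9 kcal/mol barrier in electronic energy above the minimum at the reactant end of the path at B3LYP-D3(BJ)/def2-SVP in the gas phase. On the same geometries, the second method gives a 39.0 kcal/mol barrier in electronic energy above the minimum at the reactant end of the path at ωB97M-V/def2-TZVP//B3LYP-D3(BJ)/def2-SVP in the gas phase. On the height: the blind forecast of 27.0 kcal/mol for the barrier in electronic energy above the minimum at the reactant end of the path at B3LYP-D3(BJ)/def2-SVP in the gas phase came out 4.9 kcal/mol too low.

As for the place of the saddle point, the transition state lies at 62% of the stretch of the path in which the bonds change. On its character: the blind forecast that the transition state would be late holds: judged by how far the bond changes have come, the transition state is late.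

Next look at the same bond on the product side of the top. There, 76% into the stretch of the path in which the bonds change, the electronic energy at B3LYP-D3(BJ)/def2-SVP in the gas phase stands at 30.4 kcal/mol above the minimum at the reactant end of the path; C2-N4 is 2.41 Å long (bond order 0.25).

On the shape of the whole path: the blind forecast that the path would run in one stage holds: the path runs in one stage.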